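`NC(O)[N:1]=[C:3]=O.[CH4:5]`

The nitrogen N1 of `NC(O)[N:1]=[C:3]=O` belongs to an isocyanate group and bears one carbon substituent, a carbon that carries an amino group, a hydroxy group and a hydrogen. The carbon C3 of the same group stands between N1 and a terminal oxygen, with a double bond to each of them and no hydrogen of its own. The partner `[CH4:5]` is methane: its carbon C5 bears four hydrogens, of which H5 is the one that reacts. The reaction as drawn is `NC(O)[N:1]=[C:3]=O.[CH4:5]>>NC(O)[NH:1][C:3](=O)[CH3:5]`. The class of this step gathers steps that start from two molecules, drawn from a public data set and recomputed at one level, in each of which, as here, a carbon-carbon bond forms, a hydrogen-nitrogen bond forms, a carbon-hydrogen bond breaks and a carbon-nitrogen double bond becomes a single bond. Of a structure only the changing bonds, and which of them have an atom in common, decide on membership; 10 non-hydrogen atoms is the largest member's size. Four atoms take part in the bond changes: N1 and C3 from the isocyanate group, C5 and H5 from methane. The C5-H5 bond breaks. The C5-C3 bond forms at the isocyanate carbon, and the N1-H5 bond forms at the nitrogen, in the same step. N1-C3 drops to a single bond. At the saddle point, N1, C3, C5 and H5 form a ring of four atoms. What is new in the product `[CH3:5][C:3](=O)[NH:1]C(N)O` is an amide group, in which C3 is the carbonyl carbon and now bears a methyl group, and N1 now bears a hydrogen. Both barriers count from the separated molecules, at B3LYP-D3(BJ)/def2-SVP, with geometries and harmonic frequencies of that level, as ideal gases at 298.15 K and 1 atm each; in this class two molecules meet at the saddle point. To the electronic barrier are added the changes in zero-point energy and thermal enthalpy and the entropy term, which is minus the temperature times the change in entropy. For this step the calculation gives 67.8 kcal/mol in electronic energy and 75.8 kcal/mol in free energy: its correction is +8.0 kcal/mol. Two molecules become one unit at the saddle point, so free motion turns into vibration: the entropy term alone comes to +10.7 kcal/mol. Four in five of 75 counted steps of the class show a correction from +7.4 kcal/mol to +11.2 kcal/mol, median +9.0 kcal/mol; this step's correction lies inside that range. A margin of 2.2 kcal/mol around the electronic barrier plus 9.0 kcal/mol took in at least four in five of these steps: keep it for a further step. Tried on this step: 67.8 kcal/mol and 9.0 kcal/mol add up to 76.8 kcal/mol; the calculation gives 75.8 kcal/mol: 1.0 kcal/mol off, inside the margin.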